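`Clc1ccc([C:2]#[N+:8][S-:7])cc1.C[CH:1]=[CH2:5]>>C[C@@H:1]1[S:7][N:8]=[C:2](c2ccc(Cl)cc2)[CH2:5]1`

`Clc1ccc([C:2]#[N+:8][S-:7])cc1.CS[CH:1]=[CH2:5]>>CS[C@@H:1]1[S:7][N:8]=[C:2](c2ccc(Cl)cc2)[CH2:5]1`

The two reactions shown share their class: either one, taken from left to right as drawn, is a 1,3-dipolar cycloaddition of a nitrile sulfide to an alkene.

Both members start from the same nitrile sulfide: a para-chlorophenyl ring on C2, C2 joined to N8 and N8 to S7, with a formal plus charge on N8 and a formal minus charge on S7. Its partner in both members is an alkene with a methylene end, C5, double-bonded to C1. The left-hand side of each member holds these two separate molecules. The right-hand side holds one molecule, with no atom lost. That molecule has a five-membered ring of three carbons, one nitrogen and one sulfur. The right-hand side has C2-C5 and S7-C1 as new bonds. C5-C1 drops to a single bond. C2-N8 is drawn triple on the left and double on the right, and the formal charges on N8 and S7 are gone. No bond breaks. The one group that changes is the substituent on C1: a methyl group in the methyl member, and a methylthio group in the methylthio member, attached through its own sulfur atom, not S7. On both sides of each reaction, that group stands directly on C1, one of the atoms whose bonds change.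

Reactants and products keep the structures optimised at B3LYP-D3(BJ)/def2-SVP, at whichever level their energy is computed; what is compared throughout is the electronic reaction energy in the gas phase; lower means further towards the negative; at 1.0 kcal/mol or less apart, two reaction energies are too close to call; one definition serves both members: right-hand side less left-hand side, taken between the separate, relaxed molecules of the two sides.

The methyl member has a reaction energy of -45.7 kcal/mol at B3LYP-D3(BJ)/def2-SVP, the methylthio member one of -47.0 kcal/mol: a difference of 1.3 kcal/mol, and the methylthio member lies lower.

At B3LYP-D3(BJ)/def2-TZVP the methyl member shows a reaction energy of -42.3 kcal/mol, the methylthio member one of -43.1 kcal/mol; neither is named as the lower, since 0.8 kcal/mol is too close to call.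

On paper, the methylthio member's reaction forwards and the methyl member's backwards add up to an exchange, whose energy is the methylthio member's reaction energy less the methyl member's.

The methyl member's reaction energy shifts by +3.4 kcal/mol between B3LYP-D3(BJ)/def2-SVP and B3LYP-D3(BJ)/def2-TZVP; the methylthio member's shifts by +3.9 kcal/mol; the difference was -1.3 kcal/mol and becomes -0.8 kcal/mol: a change of 0.5 kcal/mol.

From 621 reactions of this class 1,131 pairs were formed and counted: a reaction energy shifts by 3.6 kcal/mol in the median, a difference by 0.5 kcal/mol (sizes only); eight in ten differences change by 1.1 kcal/mol at most; ranking is possible at B3LYP-D3(BJ)/def2-SVP for 879 pairs: at B3LYP-D3(BJ)/def2-TZVP the ranking comes out the same in 820, opposite in none, too close to call in 59; this pair was itself counted.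

For one more pair from the class, take the difference as it stands at B3LYP-D3(BJ)/def2-SVP and use that value at B3LYP-D3(BJ)/def2-TZVP: eight pairs out of ten stay within 1.1 kcal/mol; in 820 of the 879 ranked pairs the lower member stays the same; one reaction energy alone shifts by 3.6 kcal/mol in the median, at least double the 0.5 kcal/mol of a difference; agreement between the two settings is counted; the accuracy of either level is a separate matter.

In this pair the difference changes by 0.5 kcal/mol, within the rule's 1.1 kcal/mol; at B3LYP-D3(BJ)/def2-SVP the lower reaction energy belongs to the methylthio member; at B3LYP-D3(BJ)/def2-TZVP the call is too close.

How often such an estimate holds was counted on some computed cases of the class; for further cases it may hold less often.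

The reaction energies are better taken from ωB97M-V/def2-TZVP, which on the same geometries gives -53.4 kcal/mol for the methyl member and -54.1 kcal/mol for the methylthio member.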